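On seeing the two structures, the forecaster pictured a ring opening and a methyl shift packed into one event. The reactant is `CC(=O)[C@@H:6]1[CH2:9][N:5]1[CH3:8]`, a three-membered ring of N5, C6 and C9, with an acetyl group on C6 and the methyl carbon C8 on N5. The product is `[CH2:9]=[N:5][C@H:6]([CH3:8])C(C)=O`. Reading one against the other says what has to happen: C8-C6 forms, C8-N5 breaks, C9-C6 breaks, and N5-C9 rises to a double bond.

What would such a passage cost? The forecaster reasoned that opening the ring between its two carbons would already be costly by itself. It thought the acetyl group could help somewhat by spreading out the electron density expected to build up on C6. The forecaster argued that the migrating methyl would have to hang between nitrogen and carbon, and that a methyl group should bridge two atoms poorly. From this it expected a barrier above that of an ordinary opening of such a ring.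

Where would the methyl carbon stand at the top? The forecaster pictured it about midway between its old and its new partner, with the old bond stretched and the new one expected to be the longer of the two. It reasoned that bond making and bond breaking would be balanced there, so the transition state should be central.

That is the forecast. A sceptic now asks for each item in turn, beginning with geometry. In the calculation the reacting atoms form a ring of four atoms at the saddle point: C8, N5, C9 and C6. How far has the methyl carbon left nitrogen? The starting value is a C8-N5 distance of 1.45 Å at the reactant end of the path, and the optimised saddle point has a C8-N5 distance of 1.95 Å at the transition state. For this breaking bond, the forecast of 1.95 Å for C8-N5 came out exactly right, which counts as a hit.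

How close has C8 come to its new partner? The saddle point shows a C8-C6 distance of 1.87 Å, to be set beside a C8-C6 distance of 1.54 Å at the product end of the path. The blind forecast of 2.10 Å for C8-C6 at the transition state came out 0.23 Å too long.

And the ring bond between the two carbons, which must also go? It starts with a C9-C6 distance of 1.51 Å at the reactant end of the path, and the top of the path has a C9-C6 distance of 1.52 Å at the transition state.

Lengths alone do not say how much bonding remains, and a second measure has to be defined before it is used: the bond orders are of Wiberg's kind, in the IAO basis and the charges are IAO charges, at B3LYP-D3(BJ)/def2-SVP. By this measure the methyl carbon is held by C8-N5 with a bond order of 0.42 at the transition state and C8-C6 with a bond order of 0.52. For the ring, the bond order of C9-C6 at the transition state, 0.87, is larger than that of C8-N5, 0.42, and beside it stands N5-C9 with a bond order of 1.14 at the transition state. How far is each bond on its way? C8-N5 has covered 60% of the way to its product bond order, and C8-C6 has covered 52% of the way to its product bond order. For the ring bond, C9-C6 has covered 8% of the way to its product bond order. As to the sequence, along the path C8-N5 changes before C9-C6, and along the path C8-C6 changes before C9-C6. Does the path pause anywhere? The path has a single stage. Over all of them, the three forming and breaking bonds have made 40% of their change in bond order on average at the transition state. On the question of where the saddle point lies between the two ends, the blind forecast that the transition state would be central holds: the transition state is central.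

Does charge move while this happens? Nitrogen carries -0.26 e on N5 at the reactant end of the path and -0.41 e on N5 at the transition state. The ring carbon with the acetyl group has -0.08 e on C6 at the reactant end of the path and -0.07 e on C6 at the transition state.

What remains is the energy, and first what an energy means in this text: unless something else is named, an energy here is an electronic energy at M06-2X/def2-TZVP on geometries from B3LYP-D3(BJ)/def2-SVP in the gas phase, and a barrier is counted from the minimum at the reactant end of the path. Across the whole step the calculation finds a reaction energy in electronic energy between the minima at the two ends of the path at M06-2X/def2-TZVP//B3LYP-D3(BJ)/def2-SVP in the gas phase that comes to -10.1 kcal/mol. How high is the climb, and does the answer depend on the functional? One check yields an 89.9 kcal/mol barrier in electronic energy above the minimum at the reactant end of the path at ωB97M-V/def2-TZVP//B3LYP-D3(BJ)/def2-SVP in the gas phase. The level of the geometries has a 92.9 kcal/mol barrier in electronic energy above the minimum at the reactant end of the path at B3LYP-D3(BJ)/def2-SVP in the gas phase. The value to be judged is a 91.0 kcal/mol barrier in electronic energy above the minimum at the reactant end of the path at M06-2X/def2-TZVP//B3LYP-D3(BJ)/def2-SVP in the gas phase. Against that height, the blind forecast of 58.0 kcal/mol for the barrier in electronic energy above the minimum at the reactant end of the path at M06-2X/def2-TZVP//B3LYP-D3(BJ)/def2-SVP in the gas phase came out 33.0 kcal/mol too low.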